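Which bonds have to be broken and made, and between which labelled atoms, in `O=Cc1ccc(-[c:8]2[n:9][s:4][c:7](=O)[o:2]2)o1>>O=Cc1ccc([C:8]#[N+:9][S-:4])o1.O=[C:7]=[O:2]`?

The step drawn here, read from left to right, is a loss of carbon dioxide from a 1,3,4-oxathiazol-2-one to a nitrile sulfide.

Two bonds break, C8-O2 and S4-C7, and no bond forms between atoms that were unbonded on the reactant side. C7-O2 rises to a double bond. C8-N9 is drawn as a triple bond on the product side, with a formal positive charge on N9 and a formal negative charge on S4.

The reactant is one molecule: a furan ring with an aldehyde group on one of the carbons beside its ring oxygen and a five-membered heterocycle on the other. That heterocycle holds two carbons, one oxygen, one nitrogen and one sulfur. Outside the heterocycle, C8 bears the furan carbon and C7 bears a carbonyl oxygen.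

The product side has two separate molecules. One is the nitrile sulfide, in which C8 is bonded to the furan carbon and to N9, while S4 is a terminal atom bonded to N9 alone. The other is carbon dioxide, built from C7, O2 and the carbonyl oxygen of the reactant, with both oxygens double-bonded to C7.

One set of geometries, optimised at B3LYP-D3(BJ)/def2-SVP, serves both levels; a reaction energy is the difference between the separate, relaxed molecules of the two sides; electronic energies in the gas phase are used throughout.

This step's reaction energy reads 17.6 kcal/mol at M06-2X/def2-TZVP and 22.4 kcal/mol at ωB97M-V/def2-TZVP: the reaction energy shifts by +4.8 kcal/mol.

In this class, with 261 steps counted, the same change of level shifts the reaction energy by +4.7 kcal/mol in the median, by +4.4 kcal/mol to +5.0 kcal/mol in eight of ten; this step, one of those counted, lies inside that span.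

For a further step in this class, add 4.7 kcal/mol to the value at M06-2X/def2-TZVP, and the result estimates its reaction energy at ωB97M-V/def2-TZVP, with a margin of 0.3 kcal/mol, as far as that span reaches from the median; it is the shift's spread that the margin measures: how near either level comes to the true value is another matter.

For this step the rule yields 17.6 kcal/mol plus 4.7 kcal/mol, that is 22.3 kcal/mol, against 22.4 kcal/mol at ωB97M-V/def2-TZVP; the difference, 0.1 kcal/mol, is inside the margin.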